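Which atoms change their partners in this step, `[CH:8]#[N+:2][O-:1].Cc1cccc(/[CH:6]=[N:9]/C)c1>>Cc1cccc([C@@H:6]2[O:1][N:2]=[CH:8][N:9]2C)c1`?

Let us take it slowly, beginning with what sits at the atoms that react. The left side holds two molecules. In one of them, C8 carries one hydrogen and is triply bonded to N2, and N2 is bonded to O1; N2 is drawn with a positive formal charge and O1 with a negative one. In the other, C6 carries one hydrogen and a phenyl ring with a methyl group in the meta position, and it is doubly bonded to N9, which carries a methyl group.

As drawn, from left to right, this step is a 1,3-dipolar cycloaddition of a nitrile oxide to an imine.

Now the right side. It holds one molecule, built on a five-membered ring of one oxygen, two nitrogens and two carbons. Two bonds are new there. C8-N9 forms, joining the carbon end of the nitrile oxide to the nitrogen of the imine. O1-C6 forms, joining the oxygen end to the imine carbon. C8-N2 drops to a double bond, and N9-C6 drops to a single bond. Every atom keeps its partners from the left side, and both formal charges are gone. C6 bears four different substituents and is drawn with one defined configuration.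

A reaction energy is the difference between the separate, relaxed molecules of the two sides; the geometries come from B3LYP-D3(BJ)/def2-SVP and stay the same at both levels; the comparison is of electronic energies in the gas phase. The reaction energy of this step is -36.6 kcal/mol at B3LYP-D3(BJ)/def2-SVP, -32.7 kcal/mol at B3LYP-D3(BJ)/def2-TZVP: the reaction energy shifts by +3.9 kcal/mol. In this class, with 74 steps counted, the same change of level shifts the reaction energy by +5.4 kcal/mol in the median, by +4.2 kcal/mol to +6.8 kcal/mol in eight of ten; this step is among those counted and lies under that span. For a further step in this class, its reaction energy at B3LYP-D3(BJ)/def2-SVP plus 5.4 kcal/mol stands for the one at B3LYP-D3(BJ)/def2-TZVP, give or take 1.4 kcal/mol (how far that span reaches from its median); such a margin covers the move from one level to the other and says nothing of the error left at the second. For this step the rule yields -36.6 kcal/mol plus 5.4 kcal/mol, that is -31.2 kcal/mol; the value computed at B3LYP-D3(BJ)/def2-TZVP is -32.7 kcal/mol; the difference, 1.5 kcal/mol, is outside the margin.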